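The bonds to make and break are read off the labels in this drawing: `CC(C)[C:8]#[N+:5][N-:2][C:6](c1ccccc1)=[O:3]>>CC(C)[c:8]1[n:5][n:2][c:6](-c2ccccc2)[o:3]1`. The step drawn here, read from left to right, is a ring closure of an N-acyl nitrile imine to a 1,3,4-oxadiazole. One new bond has to be made, C8-O3, and no bond has to be broken outright. The reactant is an open chain of five labelled atoms. C8 carries an isopropyl group and is triple-bonded to N5, which bears the formal plus charge. N5 is joined to N2, which bears the formal minus charge, and N2 is joined to C6. C6 is the carbonyl carbon: it carries a phenyl group and is double-bonded to O3. The new bond joins the two ends of that chain, O3 and C8, and a five-membered ring closes. The product carries no formal charges. Written with localised double bonds, its ring shows three changes: C6-O3 drops to a single bond, N2-C6 rises to a double bond, and C8-N5 goes from a triple to a double bond. O3 ends up bonded to two carbons, C6 and C8. A barrier is counted from the reactant at its lowest located minimum; the structures are the gas-phase ones throughout, and a solvent model is laid on them in single-point calculations; barriers are told in electronic energy, at B3LYP-D3(BJ)/def2-SVP. This step has a barrier of 6.1 kcal/mol in the gas phase and one of 7.6 kcal/mol in a conductor-like polarizable continuum model of acetonitrile, a shift of +1.5 kcal/mol with the change of medium. Among the steps counted for the class, 134 in all, the median of the shifts is +1.5 kcal/mol, and +0.6 kcal/mol to +1.9 kcal/mol is the span of eight in ten; this step belongs to those counted and lies within that span. As for a further step of this class, the barrier in the conductor-like model of acetonitrile is estimated as the one in the gas phase plus 1.5 kcal/mol, the margin being 0.9 kcal/mol (so far does the span reach from its median); what the margin covers is the shift's spread among the counted steps, not a model's error; more than half of the median shift is margin here (0.9 kcal/mol of 1.5 kcal/mol): the direction carries to a further step, the size much less so. For the step at hand, 6.1 kcal/mol plus 1.5 kcal/mol gives 7.6 kcal/mol, the very value computed in the conductor-like model of acetonitrile, to the tenth; without the 1.5 kcal/mol of the rule the gap is 1.5 kcal/mol.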